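At the reactant end of the path, before any bond has started to change, two separate molecules are present and nothing joins them. The reaction as drawn is `Clc1ccc([CH:3]=[N+:7]=[N-:1])cc1.CC(=O)[C:8]#[CH:5]>>CC(=O)[C:8]1=[CH:5][N:1]=[N:7][C@@H:3]1c1ccc(Cl)cc1`. The step drawn here, read from left to right, is a 1,3-dipolar cycloaddition of a diazo compound to an alkyne.

The diazo compound is `Clc1ccc([CH:3]=[N+:7]=[N-:1])cc1`. Its diazo carbon C3 carries one hydrogen and a benzene ring, and that ring bears a chlorine atom para to C3. C3 is joined by a double bond to N7, the central nitrogen, which carries a formal positive charge. N7 is joined by a double bond to N1, the terminal nitrogen, which carries a formal negative charge. The alkyne is `CC(=O)[C:8]#[CH:5]`. Its triple bond runs between C8 and C5. C5 is the terminal carbon and carries one hydrogen. C8 carries an acetyl group, whose carbonyl carbon is bonded directly to C8.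

The two new bonds link the ends of the diazo unit, C3 and N1, to the two alkyne carbons. C3-C8 forms between the diazo carbon and the carbon bearing the acetyl group. N1-C5 forms between the terminal nitrogen and the carbon bearing the hydrogen. No bond breaks in this step. C3-N7 drops to a single bond. C8-C5 drops to a double bond. N1-N7 is drawn as a double bond on both sides of the arrow, and the formal charges on N7 and N1 are gone from the product.

The product is `CC(=O)[C:8]1=[CH:5][N:1]=[N:7][C@@H:3]1c1ccc(Cl)cc1`. Its ring runs from C3 through C8, C5, N1 and N7 back to C3. C3 still carries its hydrogen and the chlorinated benzene ring, and it is drawn as a stereocentre. C8, the ring neighbour of C3, still carries the acetyl group, so the benzene ring and the acetyl group stand on adjacent ring atoms. C5 keeps its hydrogen and is bonded to N1. At the saddle point the reacting atoms C3, N7, N1, C5 and C8 form a ring of five atoms. The two bonds to watch along the path are C3-C8 and N1-C5.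

A bond's progress is the share made of its change in Wiberg bond order from end to end of the path; the energies, electronic, in the gas phase, at B3LYP-D3(BJ)/def2-SVP, count from the complex of the two partners. 15.1 kcal/mol is the barrier, -44.1 kcal/mol the reaction energy. At the saddle point C3-C8 measures 2.27 Å (bond order 0.26) and N1-C5 measures 2.19 Å (bond order 0.32). On the mean the two forming bonds have come 27% of their way at the saddle point; the 233 steps of its class computed alike show a median of 27%, eight of ten between 23% and 30%: this step lies inside that span. Halved at the median of their reaction energies, -44.0 kcal/mol, these steps show a median of 25% at the saddle points of the more downhill half and of 28% in the other half: in this class the bonds have come less far at the saddle points of the more downhill steps; this step is of the more downhill half. Beside two other classes computed alike, from the most downhill on, each with its median reaction energy and the median of how far the bonds have come at its saddle points: this step's own class, 233 steps: -44.0 kcal/mol, 27%; 90 steps of the kind a [3,3]-sigmatropic rearrangement of an allylic imidate to an amide (the Overman type): -19.1 kcal/mol, 45%; 34 steps of the kind a Nazarov cyclisation: -2.8 kcal/mol, 45%. A next step of this step's class has 4 points to allow for around the class's median: eight of ten or more of its steps keep within that; less far the more downhill that next step is.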